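Here is the reaction as drawn; read from it the groups on and next to the reacting atoms: `C[C:6](O)(/[N:7]=[CH:4]\N)[OH:5]>>C/[C:6](O)=[N:7]\[CH:4](N)[OH:5]`. What changes in this step is this: a carbon-oxygen bond forms, a carbon-oxygen bond breaks, a carbon-nitrogen single bond becomes a double bond and a carbon-nitrogen double bond becomes a single bond; the class of this step holds steps that start from one molecule, taken from a public data set and computed anew, that share one pattern of such changes with it. The sorting looks at the changing bonds and at which of them share an atom, at nothing beyond in the molecule; the members hold up to 9 non-hydrogen atoms. What does the reactant carry? It is an open chain, and you can start at C6, a carbon that bears a methyl group and two hydroxyl groups, one of them with the oxygen O5. C6 is joined to N7 by a single bond, and N7 is joined to C4 by a double bond. And C4? It bears one hydrogen and an amino group. The two carbons are linked through N7 alone. Which atom changes its partner? It is O5: C6-O5 breaks and C4-O5 forms. On the other side of the ledger stands N7, where C4-N7 drops to a single bond and C6-N7 rises to a double bond. At the saddle point the reacting atoms C4, O5, C6 and N7 form a ring of four atoms. What do you hold in the product? C4 now bears the hydrogen, the amino group and the hydroxyl group of O5, while C6 bears the methyl group and one hydroxyl group and has its double bond to N7. In this class one molecule passes through the saddle point; its barriers here are measured from the minimum at the reactant end of the path, at B3LYP-D3(BJ)/def2-SVP, gas phase, on that level's own geometries and harmonic frequencies. To the electronic barrier is added the change in zero-point energy, the energy that a molecule's vibrations keep even at absolute zero. A correction of -1.6 kcal/mol leads from this step's barrier of 57.1 kcal/mol in electronic energy to 55.5 kcal/mol with zero-point energy. 66 steps of the class are counted: their median correction is -2.2 kcal/mol, and four of five run from -2.8 kcal/mol to -1.3 kcal/mol; this step's correction lies inside that range. A margin of 0.9 kcal/mol around the electronic barrier less 2.2 kcal/mol took in at least four in five of these steps: keep it for a further step. The rule's answer for this step is 54.9 kcal/mol, the calculated barrier 55.5 kcal/mol; they part by 0.6 kcal/mol: inside the margin.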